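Start with what is drawn on the board: `C[CH:3]=[N+:9]=[N-:5]` and `c1ccc(CC[C:1]#[CH:6])cc1`. In the diazo molecule, what sits on C3? A methyl group and one hydrogen, and C3 is joined to N9, which in turn carries the terminal N5. N5 bears no substituent at all. In the alkyne, the triple bond runs between C1 and C6. C1 carries a two-carbon chain ending in a benzene ring, and C6 carries a single hydrogen. You can see that each molecule offers one end with a group on it and one bare end.

What has to happen here? C3 and N5 must each find a carbon of the triple bond, and a ring of five atoms closes. Two bonds form on either path, and the question is which end meets which. On the path called substituted carbon at carbon, C3 bonds to C1 and N5 bonds to C6: `C[CH:3]=[N+:9]=[N-:5].c1ccc(CC[C:1]#[CH:6])cc1>>C[C@@H:3]1[N:9]=[N:5][CH:6]=[C:1]1CCc1ccccc1`. The chain and the methyl group end up on neighbouring ring atoms of `C[C@@H:3]1[N:9]=[N:5][CH:6]=[C:1]1CCc1ccccc1`. On the path called substituted carbon at nitrogen, C3 bonds to C6 and N5 bonds to C1: `C[CH:3]=[N+:9]=[N-:5].c1ccc(CC[C:1]#[CH:6])cc1>>C[C@H:3]1[N:9]=[N:5][C:1](CCc2ccccc2)=[CH:6]1`. In `C[C@@H]1C=C(CCc2ccccc2)N=N1` the chain stands next to a ring nitrogen, and the methyl group has a ring carbon bearing only hydrogen beside it.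

What would you expect from the structures alone? The forecaster reasoned that the filled orbital of the diazo molecule would be largest on C3. It reasoned that the empty orbital of the alkyne would be largest on C6, which is probably mistaken, as in such an alkyne that orbital is usually about even or slightly larger on the substituted carbon, C1. The forecaster expected that the chain on C1 would push that orbital further toward C6 (probably also a mistake, as it is the filled orbital that an alkyl chain pushes that way), and that C1 would be the better site for the nitrogen end. The forecaster thought that the methyl group and the chain would have to approach each other on the substituted carbon at carbon path. On the other path the methyl group should meet only a hydrogen. The forecaster expected that the substituted carbon at nitrogen path would have the lower barrier. It guessed a size for the gap as well.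

Unless something else is named, barriers are counted from the separated molecules and given in electronic energy, in the gas phase, at ωB97M-V/def2-TZVP//B3LYP-D3(BJ)/def2-SVP. On the direction of the gap, the blind forecast that the substituted carbon at nitrogen path would have the lower barrier holds: the barrier in electronic energy above the separated molecules at ωB97M-V/def2-TZVP//B3LYP-D3(BJ)/def2-SVP in the gas phase on the substituted carbon at nitrogen path, 14.1 kcal/mol, is lower than that on the substituted carbon at carbon path, 15.2 kcal/mol. The blind forecast of 2.0 kcal/mol for the gap by which the substituted carbon at nitrogen path would lie below the other, both barriers taken in electronic energy above the separated molecules at ωB97M-V/def2-TZVP//B3LYP-D3(BJ)/def2-SVP in the gas phase, came out 0.9 kcal/mol too large, which counts as a hit.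

Now follow each path to its saddle point. On both, the reacting atoms form a ring of five atoms. The bond orders are of Wiberg's kind, in the IAO basis and the charges are IAO charges, at B3LYP-D3(BJ)/def2-SVP. How long are the forming bonds? The optimised structure has 2.27 Å for C3-C1 and 2.32 Å for N5-C6 at the transition state of the substituted carbon at carbon path. Its rival shows 2.23 Å for C3-C6 and 2.38 Å for N5-C1 at the transition state of the substituted carbon at nitrogen path. And how far along the path do these structures stand? The transition state is early in both paths.

Where do the charges stand? The two paths are about the same in the charge on C3 and the charge on N5, all at the transition state. Turn, then, to the two alkyne carbons. You read C1 with a charge of -0.06 e at the transition state of the substituted carbon at carbon path, beside C6 with a charge of -0.27 e. The other path gives C1 with a charge of -0.06 e at the transition state of the substituted carbon at nitrogen path, beside C6 with a charge of -0.26 e.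

What does the comparison of the two barriers come to? The substituted carbon at nitrogen path is favoured over the substituted carbon at carbon path, of the paths computed: the barrier in electronic energy above the separated molecules at ωB97M-V/def2-TZVP//B3LYP-D3(BJ)/def2-SVP in the gas phase of the substituted carbon at nitrogen path lies 1.1 kcal/mol below that of the substituted carbon at carbon path. And what of the two products? The reaction energy in electronic energy between the separate, relaxed molecules of the two sides at ωB97M-V/def2-TZVP//B3LYP-D3(BJ)/def2-SVP in the gas phase on the substituted carbon at carbon path, -58.5 kcal/mol, is higher than that on the substituted carbon at nitrogen path, -59.6 kcal/mol. Last, what do you see with the method that produced the geometries? The barrier in electronic energy above the separated molecules at B3LYP-D3(BJ)/def2-SVP in the gas phase on the substituted carbon at nitrogen path, 10.7 kcal/mol, is lower than that on the substituted carbon at carbon path, 12.4 kcal/mol.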